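`CS[c:2]1o[cH:5][cH:1][cH:4]1.C/[CH:9]=[CH:3]/C#N`

On C2 of each furan sits the group that varies: methylthio in `CS[c:2]1[cH:4][cH:1][cH:5]o1`, bromo in `Br[c:2]1[cH:4][cH:1][cH:5]o1`, methoxy in `CO[c:2]1[cH:4][cH:1][cH:5]o1` and chloro in `Cl[c:2]1[cH:4][cH:1][cH:5]o1`. Next to C2 stand the ring oxygen and C4, and on the other side of that oxygen lies C5, which carries a hydrogen. The partner in every case is `C/[CH:9]=[CH:3]/C#N`: its C9 bears a methyl group and its C3 bears the cyano group.

Which bonds have to change? The methylthio member, written with its labels, is `CS[c:2]1o[cH:5][cH:1][cH:4]1.C/[CH:9]=[CH:3]/C#N>>CS[C@:2]12O[C@H:5]([CH:1]=[CH:4]1)[C@H:3](C#N)[C@H:9]2C`. Two bonds form, C2-C9 and C5-C3, and the atoms C2, C4, C1, C5, C3 and C9 make up a ring of six atoms at the transition state. C4-C1 rises to a double bond, while C2-C4, C1-C5 and C9-C3 each drop to a single bond. The same list applies to all four members. The varied group stands on a reacting atom, the carbon that meets the methyl-bearing C9. As drawn, the groups fall into two kinds: methylthio and methoxy reach C2 through an atom that carries a methyl group of its own, while bromo and chloro are single halogen atoms.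

What could one say from the drawings alone? The forecaster reasoned that the cyano group leaves the alkene electron-poor, and that a more electron-rich furan should meet a lower barrier. The methoxy group was expected to be the strongest donor, with its oxygen lone pair conjugating well with the ring. The methylthio group should come next: its lone pair would overlap less well with the ring, and its larger sulfur atom would interfere with the methyl group on C9. The forecaster judged that chlorine and bromine would withdraw by induction and donate only weakly, and that both barriers would lie above those of the two donors. The forecaster thought that bromine would withdraw slightly less than chlorine, and that the bromo member would stay below the chloro member.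

Each of those claims needs a number, and the terms need fixing before any comparison: the level is ωB97M-V/def2-TZVP//B3LYP-D3(BJ)/def2-SVP in the gas phase and the energies are given in electronic energy, unless something else is named; a barrier is counted from the separated molecules. Each member's transition state is the endo one; the exo paths are not compared here. How do the four barriers stand? The blind forecast that the barriers would rise in the order the methoxy member, the methylthio member, the bromo member and the chloro member stays open: the calculation does not settle it: in rising order of the barrier in electronic energy above the separated molecules at ωB97M-V/def2-TZVP//B3LYP-D3(BJ)/def2-SVP in the gas phase: the chloro member, 21.4 kcal/mol, and the methylthio member, 21.4 kcal/mol, and the bromo member, 21.5 kcal/mol, and the methoxy member, 22.3 kcal/mol, about the same. The spread of those values comes to a range of 0.9 kcal/mol between the lowest and the highest value of the barrier in electronic energy above the separated molecules at ωB97M-V/def2-TZVP//B3LYP-D3(BJ)/def2-SVP in the gas phase in the series.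

What else differs between the members? Take the energy of the whole reaction, from the two molecules to the closed adduct. The methylthio furan comes to a reaction energy for the methylthio member of -13.6 kcal/mol in electronic energy between the separate, relaxed molecules of the two sides at ωB97M-V/def2-TZVP//B3LYP-D3(BJ)/def2-SVP in the gas phase. Bromine on C2 goes with a reaction energy for the bromo member of -15.5 kcal/mol in electronic energy between the separate, relaxed molecules of the two sides at ωB97M-V/def2-TZVP//B3LYP-D3(BJ)/def2-SVP in the gas phase. The methoxy furan arrives at a reaction energy for the methoxy member of -16.7 kcal/mol in electronic energy between the separate, relaxed molecules of the two sides at ωB97M-V/def2-TZVP//B3LYP-D3(BJ)/def2-SVP in the gas phase. With chlorine in that place, the calculation has a reaction energy for the chloro member of -15.7 kcal/mol in electronic energy between the separate, relaxed molecules of the two sides at ωB97M-V/def2-TZVP//B3LYP-D3(BJ)/def2-SVP in the gas phase.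

Those figures describe the two ends of the path, and a sceptic also wants to see the saddle point itself. How long are the forming bonds there, member by member? In rising order of the length of C5-C3 at the transition state: the methoxy member, 2.14 Å; the bromo member, 2.19 Å, and the chloro member, 2.19 Å, and the methylthio member, 2.20 Å, about the same. And C2-C9, the bond that starts from the varied position? The optimised structures have C2-C9 measuring 2.06 Å at the transition state of the methylthio member and C2-C9 measuring 2.09 Å at the transition state of the bromo member. Beside them stand C2-C9 measuring 2.10 Å at the transition state of the methoxy member and C2-C9 measuring 2.09 Å at the transition state of the chloro member.

A length is a distance, and the next question concerns bonding: how far has each bond order moved toward its value in the product? Here the bond orders are of Wiberg's kind, in the IAO basis, at B3LYP-D3(BJ)/def2-SVP. C2-C9 has covered 47% of the way to its product bond order at the transition state of the methoxy member, and C5-C3 has covered 44% of the way to its product bond order. How do those two figures compare in the calculation? C2-C9 and C5-C3 are about equally far along at the transition state of the methoxy member. What of the sulfur group? C2-C9 has covered 52% of the way to its product bond order at the transition state of the methylthio member, while C5-C3 has covered 41% of the way to its product bond order. With bromine on C2, C2-C9 has covered 49% of the way to its product bond order at the transition state of the bromo member, and C5-C3 has covered 41% of the way to its product bond order. With chlorine there, C2-C9 has covered 49% of the way to its product bond order at the transition state of the chloro member, and C5-C3 has covered 41% of the way to its product bond order. One last question is where each saddle point stands on the path: the transition state is central in all four members.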